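Notes for myself on one carbene step. The forecaster could see the structures, the bonds that change, the level, the medium and what was asked. Every number of the calculation stayed hidden from it. Here is the step as drawn: `C[C:9][O:6]C.C1CCC([SiH3:3])C1>>C[C@H:9]([O:6]C)[SiH2:3]C1CCCC1`.

As drawn, from left to right, this step is an insertion of a singlet carbene into the Si-H bond of a hydrosilane.

Partner A is `C[C:9][O:6]C`, which bears O6 and C9, and partner B is `[SiH3:3]C1CCCC1`, which bears Si3 and H3.

Reading the drawing: C9 carries a methyl group and O6, and O6 carries a methyl group of its own. Si3 carries a five-membered carbon ring, H3 and two other hydrogens. Two bonds form, C9-Si3 and C9-H3, and one breaks, Si3-H3. In the product, C9 bears four groups: the methyl group, O6, Si3 and the former H3.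

The forecaster reasoned that the oxygen lone pair donated into the empty orbital at C9 and that this made the carbene less electrophilic than a bare alkyl carbene. It reasoned that H3 was hydridic. The forecaster argued that the carbene would have to give up part of that donation to accept H3, and that this would raise the barrier. The barrier should then lie above that of a strongly electrophilic carbene. The forecaster judged that the hydrogen transfer would have to go a good part of the way before C9-Si3 could form. It concluded that the stabilised carbene and this demand on the transfer would put the transition state at the centre of the path. At that point C9-H3 should be stretched beyond its final length, and Si3-H3 should be elongated but still intact. It guessed a figure for the barrier and for each of these two bonds.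

Now the calculation. What follows is free energy (harmonic, 1 atm) at ωB97M-V/def2-TZVP on geometries from B3LYP-D3(BJ)/def2-SVP in the gas phase wherever nothing else is named, with each barrier counted from the complex of the two partners.

How high is the climb? The calculation gives a barrier in free energy (harmonic, 1 atm) above the complex of the two partners at ωB97M-V/def2-TZVP//B3LYP-D3(BJ)/def2-SVP in the gas phase that comes to 8.7 kcal/mol.

The blind forecast of 12.0 kcal/mol for the barrier in free energy (harmonic, 1 atm) above the complex of the two partners at ωB97M-V/def2-TZVP//B3LYP-D3(BJ)/def2-SVP in the gas phase came out 3.3 kcal/mol too high.

The step as a whole comes with a -50.7 kcal/mol reaction energy in free energy (harmonic, 1 atm) between the minima at the two ends of the path at ωB97M-V/def2-TZVP//B3LYP-D3(BJ)/def2-SVP in the gas phase.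

On to the frontier orbitals. Partner A brings the HOMO of partner A at -5.4 eV at B3LYP-D3(BJ)/def2-SVP, and partner B brings the LUMO of partner B at 0.9 eV at B3LYP-D3(BJ)/def2-SVP. For the pairing in the opposite sense, the HOMO of partner B at -8.0 eV at B3LYP-D3(BJ)/def2-SVP and the LUMO of partner A at -0.7 eV at B3LYP-D3(BJ)/def2-SVP are the two levels to set side by side. In terms of gaps, the gap from the HOMO of partner A to the LUMO of partner B at B3LYP-D3(BJ)/def2-SVP, 6.3 eV, is smaller than the gap from the HOMO of partner B to the LUMO of partner A at B3LYP-D3(BJ)/def2-SVP, 7.2 eV.

Then the geometry. H3 has to reach C9, and two points on the path frame that journey: C9-H3 measuring 1.11 Å at the product end of the path and C9-H3 measuring 2.04 Å at the transition state.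

The forecast of 1.50 Å for C9-H3 came out 0.54 Å too short.

For the bond that breaks, the path has Si3-H3 measuring 1.49 Å at the reactant end of the path and Si3-H3 measuring 1.55 Å at the transition state.

The forecast of 1.72 Å for Si3-H3 came out 0.17 Å too long.

That leaves the carbon-silicon contact, with C9-Si3 measuring 1.92 Å at the product end of the path and C9-Si3 measuring 2.18 Å at the transition state.

Now bond orders and charges. The charges are IAO charges and the bond orders are of Wiberg's kind, in the IAO basis, at B3LYP-D3(BJ)/def2-SVP.

The carbene carbon goes from -0.02 e on C9 at the reactant end of the path to 0.06 e on C9 at the transition state. Silicon goes from 0.62 e on Si3 at the reactant end of the path to 0.65 e on Si3 at the transition state, and the migrating hydrogen from -0.14 e on H3 at the reactant end of the path to -0.15 e on H3 at the transition state. Counted by partner, partner A has given up 0.15 e of charge at the transition state, and partner B has taken up 0.15 e of charge at the transition state.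

The computed structure shows C9-Si3 with a bond order of 0.48 at the transition state, C9-H3 with a bond order of 0.17 and Si3-H3 with a bond order of 0.73.

Progress next: C9-Si3 has covered 50% of the way to its product bond order, C9-H3 has covered 18% of the way to its product bond order, and Si3-H3 has covered 23% of the way to its product bond order. Set side by side, C9-Si3 is further along than C9-H3 at the transition state, and at the transition state, Si3-H3 and C9-H3 are about equally far along. The forecaster's guess that the hydrogen transfer would run ahead of C9-Si3 formation does not hold. On average the three forming and breaking bonds stand at 30% of their change in bond order at the transition state, with a synchronicity of 0.68 at the transition state.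

The blind forecast that the transition state would be central does not hold: this is an early transition state.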